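The bonds to be made and broken are named by the labels of `COc1ccc(/[C:3](=[N:5]\C)[O:9][C:8](C)=O)cc1>>COc1ccc([C:3]([N:5](C)[C:8](C)=O)=[O:9])cc1`: N5-C8 forms and O9-C8 breaks. The step drawn here, read from left to right, is a Mumm rearrangement. The molecule on the left is an isoimide with C3 as its central carbon. C3 carries a para-methoxyphenyl group, is double-bonded to N5 and is single-bonded to O9. N5 has two neighbours in this molecule, C3 and the carbon of a methyl group, and its formal charge is zero. O9 is the bridging oxygen between C3 and C8. C8 is the carbonyl carbon of an acetyl group: besides O9 it bears a methyl group and an unlabelled oxygen, joined to it by a double bond. The molecule on the right is an imide. Its nitrogen, N5, has three carbon neighbours: the methyl carbon, C3 and C8. C3 is now the carbonyl carbon of a para-methoxybenzoyl group, and C8 is the carbonyl carbon of an acetyl group, so two carbonyl groups stand on the one nitrogen. C8 passes from O9 to N5. C3-N5 drops to a single bond. C3-O9 rises to a double bond, and O9, bonded to two carbons on the left, is bonded to C3 alone on the right as a carbonyl oxygen. Neither molecule carries a hydrogen on N5, and neither carries a formal charge. A reaction energy is the difference between the reactant and the product, each at its lowest located minimum; the energies are electronic, in the gas phase; the geometries come from B3LYP-D3(BJ)/def2-SVP and stay the same at both levels. The reaction energy of this step is -18.4 kcal/mol at B3LYP/def2-SVP, -19.4 kcal/mol at B3LYP-D3(BJ)/def2-SVP, a shift of -1.0 kcal/mol. Within the class, over 147 counted steps, the same change of level shifts the reaction energy by -2.5 kcal/mol in the median, by -3.3 kcal/mol to -1.1 kcal/mol in eight of ten; among those counted, this step lies over that span. Given a further step of the class, the estimate of the reaction energy at B3LYP-D3(BJ)/def2-SVP is the value at B3LYP/def2-SVP less 2.5 kcal/mol, allowing 1.4 kcal/mol, that span's farthest reach from its median; what the margin covers is the shift's spread among the counted steps, not the error of either level. Worked on this step, -18.4 kcal/mol less 2.5 kcal/mol makes -20.9 kcal/mol; the value computed at B3LYP-D3(BJ)/def2-SVP is -19.4 kcal/mol; the difference, 1.5 kcal/mol, is outside the margin.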